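The ketones `[O:4]=[C:6](c1ccccn1)C(F)(F)F` and `[O:4]=[C:6](C(F)F)C(F)(F)F` both carry a trifluoromethyl group on the carbonyl carbon C6. The second group on C6 is a 2-pyridyl ring in the first and a difluoromethyl group in the second. Each ketone meets methanol, `CO`, in a single step, drawn for the 2-pyridyl member as `[CH3:3][OH:5].FC(F)(F)[C:6](c1ccccn1)=[O:4]>>[CH2:3]=[O:5].FC(F)(F)[C@H:6](c1ccccn1)[OH:4]`. The difluoromethyl member carries the same labels. H3 passes from C3 to C6, and H5 passes from O5 to O4. Two bonds form, H3-C6 and H5-O4, and two break, H3-C3 and O5-H5. C3-O5 rises to a double bond, which gives formaldehyde, `C=O`, and C6-O4 drops to a single bond. The one group that differs sits directly on C6, an atom that gains a bond.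

The forecaster reasoned that the difluoromethyl group would donate nothing into the carbonyl and would leave C6 very electron-poor. It reasoned that the 2-pyridyl ring would delocalize the carbonyl and lower the energy of the planar ketone. It argued that this delocalization would be lost as C6 turned tetrahedral. The forecaster concluded that the difluoromethyl member would have the lower barrier, and it guessed a size for the gap.

What follows is electronic energy at ωB97M-V/def2-TZVP on geometries from B3LYP-D3(BJ)/def2-SVP in the gas phase wherever nothing else is named, with each barrier counted from the separated molecules. As to the two barriers, the blind forecast that the difluoromethyl member would have the lower barrier holds: the barrier in electronic energy above the separated molecules at ωB97M-V/def2-TZVP//B3LYP-D3(BJ)/def2-SVP in the gas phase for the 2-pyridyl member, 28.5 kcal/mol, is higher than that for the difluoromethyl member, 23.5 kcal/mol. The blind forecast of 4.0 kcal/mol for the gap by which the difluoromethyl member would lie below the other, both barriers taken in electronic energy above the separated molecules at ωB97M-V/def2-TZVP//B3LYP-D3(BJ)/def2-SVP in the gas phase, came out 1.0 kcal/mol too small, which counts as a hit. In the calculation, the barrier in electronic energy above the separated molecules at ωB97M-V/def2-TZVP//B3LYP-D3(BJ)/def2-SVP in the gas phase of the difluoromethyl member lies 5.0 kcal/mol below that of the 2-pyridyl member.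

The exchanged group stands on C6, the atom that receives H3. The next bonds to ask about are H3-C6 and H3-C3. Across the four bonds of the step, the calculation has lengths of 1.34 Å for H3-C6 and 1.20 Å for H5-O4 and 1.35 Å for H3-C3 and 1.18 Å for O5-H5 at the transition state of the 2-pyridyl member, beside lengths of 1.33 Å for H3-C6 and 1.27 Å for H5-O4 and 1.36 Å for H3-C3 and 1.13 Å for O5-H5 at the transition state of the difluoromethyl member. The bond orders are of Wiberg's kind, in the IAO basis, at B3LYP-D3(BJ)/def2-SVP. The two members are about the same in the H3-C6 distance, the H3-C3 distance, the share of its change in bond order that H3-C6 has made and the share of its change in bond order that H3-C3 has made, all at the transition state.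

That leaves H5, on its way from O5 to O4. For the forming bond, H5-O4 at the transition state of the difluoromethyl member, 1.27 Å, is longer than that bond at the transition state of the 2-pyridyl member, 1.20 Å, and the share of its change in bond order that H5-O4 has made at the transition state of the difluoromethyl member, 46%, is smaller than that at the transition state of the 2-pyridyl member, 52%. For the breaking bond, O5-H5 at the transition state of the difluoromethyl member, 1.13 Å, is shorter than that bond at the transition state of the 2-pyridyl member, 1.18 Å, and the share of its change in bond order that O5-H5 has made at the transition state of the 2-pyridyl member, 52%, is larger than that at the transition state of the difluoromethyl member, 45%.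

Within each member, the bonds can be set against one another. At the transition state of the 2-pyridyl member, H3-C6, H5-O4, H3-C3 and O5-H5 are about equally far along. At the transition state of the difluoromethyl member, H3-C6 and H5-O4 are about equally far along, and H5-O4 and O5-H5 are about equally far along at the transition state of the difluoromethyl member. At the transition state of the difluoromethyl member, H3-C3 and H3-C6 are about equally far along. On the position along the path, the transition state is central in both members. Where the step ends, the reaction energy in electronic energy between the separate, relaxed molecules of the two sides at ωB97M-V/def2-TZVP//B3LYP-D3(BJ)/def2-SVP in the gas phase for the 2-pyridyl member, -3.5 kcal/mol, is higher than that for the difluoromethyl member, -7.3 kcal/mol.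

Does the H5-O4 distance at the transition state go along with the barrier here?

In this pair the lower barrier in electronic energy above the separated molecules at ωB97M-V/def2-TZVP//B3LYP-D3(BJ)/def2-SVP in the gas phase goes with the longer H5-O4 distance at the transition state.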